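`o1[cH:8][cH:4][cH:6][cH:2]1.N#C/[CH:3]=[CH:5]/Cl`

Bonds to make: C8-C3 forms and C2-C5 forms. These are the only two new bonds, and nothing is marked as breaking. The rest is a reshuffle of the double bonds. C8-C4 drops to a single bond, C6-C2 drops to a single bond, C3-C5 drops to a single bond, and C4-C6 rises to a double bond.

Who is who: the five-membered ring `o1[cH:8][cH:4][cH:6][cH:2]1` has C8 and C2 on either side of its oxygen, with C4 and C6 between them at the back. The alkene `N#C/[CH:3]=[CH:5]/Cl` carries the cyano group on C3 and the chlorine on C5, on opposite sides of the double bond as drawn. Joining the ends gives the oxygen-bridged bicycle `N#C[C@@H:3]1[C@@H:8]2O[C@@H:2]([CH:6]=[CH:4]2)[C@H:5]1Cl`. At the saddle point the reacting atoms form a ring of six atoms, and the approach is the exo one.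

Note to self on method: the saddle point and the minima on both sides were optimised at B3LYP-D3(BJ)/def2-SVP, and every other level is a single point on those structures. The convention for what comes next: barriers are counted from the separated molecules; unless something else is named they are given in electronic energy, in the gas phase, at B3LYP-D3(BJ)/def2-SVP.

How high is the barrier at the geometry's own level, and what does the step give back? The climb comes out as a 17.4 kcal/mol barrier in electronic energy above the separated molecules at B3LYP-D3(BJ)/def2-SVP in the gas phase. Across the whole step there is a -8.4 kcal/mol reaction energy in electronic energy between the separate, relaxed molecules of the two sides at B3LYP-D3(BJ)/def2-SVP in the gas phase.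

What happens to these numbers with another functional in the same basis set? The single points give a 13.6 kcal/mol barrier in electronic energy above the separated molecules at PBE0-D3(BJ)/def2-SVP//B3LYP-D3(BJ)/def2-SVP in the gas phase. As a shift, set against B3LYP-D3(BJ)/def2-SVP, PBE0-D3(BJ)/def2-SVP//B3LYP-D3(BJ)/def2-SVP lowers the barrier, counted from the separated molecules, by 3.8 kcal/mol, both in electronic energy in the gas phase. The step as a whole has a -17.1 kcal/mol reaction energy in electronic energy between the separate, relaxed molecules of the two sides at PBE0-D3(BJ)/def2-SVP//B3LYP-D3(BJ)/def2-SVP in the gas phase.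

Next question: same functional, the other basis set? Here I get a 16.3 kcal/mol barrier in electronic energy above the separated molecules at PBE0-D3(BJ)/def2-TZVP//B3LYP-D3(BJ)/def2-SVP in the gas phase. For the shift, set against B3LYP-D3(BJ)/def2-SVP, PBE0-D3(BJ)/def2-TZVP//B3LYP-D3(BJ)/def2-SVP lowers the barrier, counted from the separated molecules, by 1.1 kcal/mol, both in electronic energy in the gas phase. Alongside it stands a -14.3 kcal/mol reaction energy in electronic energy between the separate, relaxed molecules of the two sides at PBE0-D3(BJ)/def2-TZVP//B3LYP-D3(BJ)/def2-SVP in the gas phase.

And the remaining level? Its single points yield a 20.3 kcal/mol barrier in electronic energy above the separated molecules at ωB97X-D/6-311+G(d,p)//B3LYP-D3(BJ)/def2-SVP in the gas phase, with a -13.6 kcal/mol reaction energy in electronic energy between the separate, relaxed molecules of the two sides at ωB97X-D/6-311+G(d,p)//B3LYP-D3(BJ)/def2-SVP in the gas phase. Worth keeping next to it: set against B3LYP-D3(BJ)/def2-SVP, ωB97X-D/6-311+G(d,p)//B3LYP-D3(BJ)/def2-SVP raises the barrier, counted from the separated molecules, by 2.9 kcal/mol, both in electronic energy in the gas phase.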